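Notes to self on this one, structures first. The reactant is `C[N:6](O)[C:2](=[O:1])[C:7]#N`. N6 carries a methyl group and a hydroxy group, and its third bond goes to C2. C2 is the carbonyl carbon, double-bonded to O1. The other bond on C2 goes to C7, and C7 is the carbon of the cyano group. So the carbonyl carbon sits between the nitrogen and the cyano group.

The step as drawn is `C[N:6](O)[C:2](=[O:1])[C:7]#N>>[O+:1]#[C-:2].C[N:6](O)[C:7]#N`. Reading the two sides against each other: C2 leaves with O1 as carbon monoxide, and C7 ends up on N6, with the methyl and hydroxy groups still on N6. That fixes the bookkeeping. N6-C7 forms, C2-C7 breaks and N6-C2 breaks. C2-O1 goes from the double bond of the reactant to the triple bond of carbon monoxide. At the transition state three of these four atoms form a ring, N6, C2 and C7, and C2-O1 lies outside it.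

Now for what one would expect from these structures alone. The forecaster reasoned that this would be a shift of the cyano group with loss of carbon monoxide. The forecaster argued that breaking two bonds at C2 while making N6-C7 would be costly in a single step. The forecaster expected the migration to lead. C2-C7 should lengthen as the cyano carbon swings toward N6. N6-C7 should take shape during that swing. N6-C2 would stretch substantially only after the cyano group had largely moved across. The forecaster concluded that the path would run in two stages through one saddle point. The transition state should then sit around the middle of the migration.

Now the calculation. Energies are given in electronic energy at B3LYP-D3(BJ)/def2-SVP in the gas phase, unless something else is named, and a barrier is counted from the minimum at the reactant end of the path. The bond orders are of Wiberg's kind, in the IAO basis and the charges are IAO charges. The three bonds to watch along the path are N6-C7, C2-C7 and N6-C2.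

Low on the climb, at 25% of the stretch of the path in which the bonds change the electronic energy at B3LYP-D3(BJ)/def2-SVP in the gas phase is 20.2 kcal/mol above the minimum at the reactant end of the path, with N6-C7 at 2.40 Å (bond order 0.05), C2-C7 at 1.49 Å (0.97), N6-C2 at 1.43 Å (0.97).

Next comes the saddle point. Where on that stretch does it lie? The transition state lies at 66% of the stretch of the path in which the bonds change. As for its position, the blind forecast that the transition state would be central does not hold: judged by how far the bond changes have come, the transition state is early.

How high is it? The climb comes out as a 79.2 kcal/mol barrier in electronic energy above the minimum at the reactant end of the path at B3LYP-D3(BJ)/def2-SVP in the gas phase. Beside it stands a 79.5 kcal/mol barrier in electronic energy above the minimum at the reactant end of the path at ωB97M-V/def2-TZVP//B3LYP-D3(BJ)/def2-SVP in the gas phase. The blind forecast of 50.0 kcal/mol for the barrier in electronic energy above the minimum at the reactant end of the path at B3LYP-D3(BJ)/def2-SVP in the gas phase came out 29.2 kcal/mol too low.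

Now compare the bonds at the top. N6-C2 is further along than C2-C7 at the transition state, and at the transition state, C2-C7 is less advanced than N6-C7.

Do these bonds change together or one after the other? Along the path N6-C2 and N6-C7 change together, and along the path N6-C7 changes before C2-C7. In detail, N6-C2 reaches half of its change at 62% of the stretch of the path in which the bonds change, N6-C7 reaches half of its change at 64% of that stretch, and C2-C7 reaches half of its change at 83% of that stretch. On the sequence, the blind forecast that C2-C7 would change before N6-C2 along the path does not hold: along the path C2-C7 lags behind N6-C2.

The forecast that the path would run in two stages holds: the path runs in two stages through a single transition state, with no minimum between them.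

Now for the far side of the saddle. The thing to look at there is what still ties C2 to N6 and C7.

At 99% of the stretch of the path in which the bonds change the electronic energy at B3LYP-D3(BJ)/def2-SVP in the gas phase is 38.5 kcal/mol above the minimum at the reactant end of the path, with N6-C7 at 1.35 Å (bond order 1.12), C2-C7 at 2.29 Å (0.08), N6-C2 at 2.49 Å (0.06).

At 99% of that stretch the path is not yet at its end: the energy there lies 13.2 kcal/mol above the minimum at the product end of the path. The step comes out with a reaction energy of 25.3 kcal/mol in electronic energy between the minima at the two ends of the path at B3LYP-D3(BJ)/def2-SVP in the gas phase. With the geometries unchanged, a better level, ωB97M-V/def2-TZVP, gives this step a reaction energy of +17.2 kcal/mol.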